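In the reactant `COC(OC)[C@:6](C)([CH2:7][CH:2]=[CH2:8])[CH:3]=[CH2:9]` the carbon C6 carries four carbon groups: a methyl group, a dimethoxymethyl group, a vinyl arm made of C3 and C9, and an allyl arm made of C7, C2 and C8. The two arms end in the methylene carbons C9 and C8, which are not joined in the reactant. In the product `COC(OC)/[C:6](C)=[CH:3]/[CH2:9][CH2:8][CH:2]=[CH2:7]` they are. The bond C8-C9 forms and the bond C7-C6 breaks. In the drawn structures C6-C3 rises to a double bond and C2-C7 rises to a double bond. In turn C3-C9 drops to a single bond and C8-C2 drops to a single bond. C6 thus ends as an alkene carbon that keeps its methyl and dimethoxymethyl groups, and C7 ends as a terminal methylene carbon. At the transition state the reacting atoms form a ring of six atoms in the chair shape.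

From the structures alone, the forecaster reasoned that the quaternary carbon would give up a weakened bond readily. It reasoned that substitution on C6 would stabilise the fragments taking shape, so it expected C7-C6 to change before C8-C9. The forecaster judged the product to be the more stable side, since a trisubstituted and a monosubstituted alkene would replace two monosubstituted ones. An early transition state was therefore expected. The whole change was expected to run as one event with one transition state and nothing in between. For the barrier, the forecaster thought that the substitution at C6 and the acetal group should bring the value below that of an unsubstituted parent diene.

The path can now be followed from the reactant end. Two conventions come first: the level is B3LYP-D3(BJ)/def2-SVP in the gas phase and the energies are given in electronic energy, unless something else is named; a barrier is counted from the minimum at the reactant end of the path. Further, the bond orders are of Wiberg's kind, in the IAO basis.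

The things to look at near the start of the stretch are the distance between the two methylene ends and the state of the bond that ties the allyl arm to C6. In the calculation, 4% into the stretch of the path in which the bonds change, the electronic energy at B3LYP-D3(BJ)/def2-SVP in the gas phase stands at 10.2 kcal/mol above the minimum at the reactant end of the path; C8-C9 is 2.58 Å long (bond order 0.06), C7-C6 is 1.64 Å long (0.89).

The next question is where the top of the path lies. The transition state comes at 50% of the stretch of the path in which the bonds change. As to its position, the blind forecast that the transition state would be early does not hold: judged by how far the bond changes have come, the transition state is central. The climb to this point is a barrier in electronic energy above the minimum at the reactant end of the path at B3LYP-D3(BJ)/def2-SVP in the gas phase that comes to 28.2 kcal/mol. Single-point energies on the same geometries yield a barrier in electronic energy above the minimum at the reactant end of the path at ωB97M-V/def2-TZVP//B3LYP-D3(BJ)/def2-SVP in the gas phase that comes to 34.9 kcal/mol. Concerning the height, the blind forecast of 29.0 kcal/mol for the barrier in electronic energy above the minimum at the reactant end of the path at B3LYP-D3(BJ)/def2-SVP in the gas phase lies 0.8 kcal/mol over the calculated value and counts as a hit.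

How are the two sigma bonds placed along the stretch? C8-C9 reaches half of its change at 53% of the stretch of the path in which the bonds change. C7-C6 reaches half of its change at 47% of that stretch. On the sequence: the blind forecast that C7-C6 would change before C8-C9 along the path has the numbers leaning in its favour: they put C7-C6 ahead, though not by enough on every measure for a firm call. The forecast that the path would run in one stage holds: along the path the bonds change in one stage.

What remains is the product end, where the same two distances are to be read again, now with C8 and C9 as neighbours in the chain and C7 as the free end of the new terminal alkene. Close to the end of the stretch, 95% into the stretch of the path in which the bonds change, the electronic energy at B3LYP-D3(BJ)/def2-SVP in the gas phase stands at 9.1 kcal/mol above the minimum at the reactant end of the path; C8-C9 is 1.62 Å long (bond order 0.92), C7-C6 is 2.51 Å long (0.06).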